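`O=[N+]([O-])c1cccc([N:8]=[N+:2]=[N-:3])c1.C[C:9]#[C:6]Br>>C[c:9]1[n:3][n:2][n:8](-c2cccc([N+](=O)[O-])c2)[c:6]1Br`

`CC(C)(C)[N:8]=[N+:2]=[N-:3].C[C:9]#[C:6]Br>>CC(C)(C)[n:8]1[n:2][n:3][c:9](C)[c:6]1Br`

Taken from left to right as drawn, each of the two reactions is a 1,3-dipolar cycloaddition of an azide to an alkyne.

Both reactions use the same alkyne: a methyl group on C9, a bromine on C6, and a triple bond between C6 and C9. Its partner in both is a molecule with a chain of three nitrogens, N8, N2 and N3, with N3 at the free end. In the 3-nitrophenyl member, the left-hand side is this alkyne plus 3-nitrophenyl azide; in the tert-butyl member, it is the alkyne plus tert-butyl azide. Each right-hand side is one molecule, built around a ring of five atoms that runs N8, N2, N3, C9, C6 and closes back on N8. In both members, the right-hand side has two new bonds that the left-hand side lacks: N8-C6 and N3-C9. No bond between two atoms is gone. C6-C9 is a triple bond on the left-hand side and a ring bond on the right-hand side, and N2-N3 is a ring bond there too. In the ring, the bromine on C6 stands next to N8, and the methyl group on C9 stands next to N3. The one group that changes from member to member is the group on N8, on both sides of the arrow. N8 is itself an atom with a new bond. In the 3-nitrophenyl member, a benzene ring is attached to N8 through one of its carbons, and the nitro group stands further off, on the ring carbon meta to that attachment. In the tert-butyl member, N8 carries the central carbon of the tert-butyl group, with its three methyl groups further off.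

Reaction energies are ranked with their signs, the more negative being the lower, and not ranked at 1.0 kcal/mol or less apart; at neither level is a structure relaxed again: reactants and products stand as optimised at B3LYP-D3(BJ)/def2-SVP; what is compared throughout is the electronic reaction energy in the gas phase; right-hand side less left-hand side, taken between the separate, relaxed molecules of the two sides: that is either member's reaction energy. At B3LYP-D3(BJ)/def2-SVP the reaction energy of the 3-nitrophenyl member is -70.4 kcal/mol and that of the tert-butyl member -73.3 kcal/mol, so that the tert-butyl member lies 2.9 kcal/mol lower. At ωB97M-V/def2-TZVP, -71.6 kcal/mol is computed as the reaction energy of the 3-nitrophenyl member, -73.9 kcal/mol as that of the tert-butyl member: a difference of 2.3 kcal/mol, and the tert-butyl member lies lower. Subtracting the 3-nitrophenyl member's reaction energy from the tert-butyl member's gives the energy of a formal exchange: the tert-butyl member's reaction forwards, the 3-nitrophenyl member's backwards. From B3LYP-D3(BJ)/def2-SVP to ωB97M-V/def2-TZVP, -1.2 kcal/mol is the shift of the 3-nitrophenyl member's reaction energy and -0.6 kcal/mol that of the tert-butyl member's; that takes the difference from -2.9 kcal/mol to -2.3 kcal/mol: a change of 0.6 kcal/mol. For 697 counted pairs from 504 reactions of the class, the median shift of a reaction energy is 0.6 kcal/mol in size, the median change of a difference 0.4 kcal/mol; eight in ten differences change by 0.8 kcal/mol or less; a lower member can be named at B3LYP-D3(BJ)/def2-SVP in 438 pairs: at ωB97M-V/def2-TZVP the same member is lower in 398, the other in none, and the call is too close in 40; this pair is one of the pairs counted for the class. Looking ahead to the next pair of this class, the difference at ωB97M-V/def2-TZVP can be put equal to the one at B3LYP-D3(BJ)/def2-SVP, a rule that is off by 0.8 kcal/mol or less eight times out of ten; the lower member stays the lower in 398 of 438 pairs that can be ranked; one reaction energy alone shifts by 0.6 kcal/mol in the median, more than the 0.4 kcal/mol of a difference but short of double; the 0.8 kcal/mol reflects how the differences scatter, not how accurate either level is. This pair: a change of 0.6 kcal/mol in the difference, within the 0.8 kcal/mol that covers eight pairs in ten; and the tert-butyl member keeps the lower reaction energy from B3LYP-D3(BJ)/def2-SVP to ωB97M-V/def2-TZVP.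

How often such an estimate holds was counted on some computed cases of the class; for further cases it may hold less often.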